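`C/[C:3]([N:2]=[N+:5]=[N-:8])=[N:6]\c1cccnc1`

N6-N8 forms, and that is the one new bond; no bond breaks outright. With the product ring written in localised double bonds, C3-N2 rises to a double bond, and N6-C3 and N2-N5 each drop to a single bond. The whole change in one line: `C/[C:3]([N:2]=[N+:5]=[N-:8])=[N:6]\c1cccnc1>>C[c:3]1[n:2][n:5][n:8][n:6]1-c1cccnc1`.

Now the reactant, `C/C(N=[N+]=[N-])=N\c1cccnc1`, or with its labels `C/[C:3]([N:2]=[N+:5]=[N-:8])=[N:6]\c1cccnc1`. It is an open chain, and the pyridine is its only ring. C3 has three neighbours: a methyl group, N2 and N6. N2 is the inner nitrogen of the azide group, which runs N2, N5, N8. As drawn, N5 has the formal positive charge and N8, the terminal nitrogen, has the formal negative charge. N6 is the imine nitrogen, double-bonded to C3. Its other substituent is the pyridine ring, attached through the ring carbon next but one to the pyridine nitrogen. Counting along the chain from N8, you pass N5, N2 and C3 to reach N6.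

The product, `Cc1nnnn1-c1cccnc1`, labelled `C[c:3]1[n:2][n:5][n:8][n:6]1-c1cccnc1`, is a tetrazole: a five-membered ring of one carbon and four nitrogens, with no formal charges as drawn. Going round it: C3, N2, N5, N8, N6, and back to C3. The methyl group stays on C3, now a ring carbon. The pyridine ring stays on N6, now a ring nitrogen. These two groups therefore sit on neighbouring ring atoms. N2, N5 and N8 carry no substituent in the product. No bond of the pyridine ring is among those that change, and its nitrogen carries no substituent in either structure.

For this reaction's class there is a card, counted over 31 reactions that we computed ourselves; as drawn, each is an azide-tetrazole ring closure, and each has a path that joins its two ends; all of them start from an acetimidoyl azide. A barrier counts from the minimum at the reactant end of the path; all energies are electronic, at ωB97M-V/def2-TZVP//B3LYP-D3(BJ)/def2-SVP in the gas phase. The card's median barrier is 15.1 kcal/mol, and eight of ten of its barriers lie between 13.7 kcal/mol and 15.7 kcal/mol. The card's test on itself: each member is left out in turn and given the median of the others; the mean absolute error is 0.8 kcal/mol, and 97% of the estimates lie within two kcal/mol. This reaction's own estimate, made without it, is 15.0 kcal/mol. The calculation gives a barrier of 15.2 kcal/mol. Among the card's barriers this one lies inside the span that holds eight of ten. The estimate missed by 0.2 kcal/mol, too low; that is smaller than the card's mean error of 0.8 kcal/mol. At the saddle point, N6-N8: between 2.13 Å and 2.19 Å in eight of ten of the card's reactions, 2.16 Å by the card's estimate, 2.15 Å in the calculation. Judged by how far the bond changes have come, the transition state is early.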